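Bond bookkeeping for `C[N+:8](C)([O-:9])[CH2:3]/[CH:2]=[CH:6]/C1OCCO1>>C[N:8](C)[O:9][C@@H:6](C1OCCO1)[CH:2]=[CH2:3]`: C6-O9 forms and C3-N8 breaks. As drawn, from left to right, this step is a [2,3]-Meisenheimer rearrangement of an allylic amine oxide. Left side: one neutral molecule, an amine oxide, with a formal plus on N8 and a formal minus on O9. N8 holds two methyl groups beside O9, and its link to the carbon chain runs through C3, a methylene carbon. C3 is bonded to C2, and C2 and C6 share a double bond, drawn trans. C6 carries the acetal carbon of a dioxolane. That ring is five-membered and holds two oxygens. Right side: one neutral molecule again, this time an open-chain hydroxylamine ether with no formal charges anywhere. O9 now joins N8 to C6, and the nitrogen has lost its bond to the chain. C2-C3 rises to a double bond, which leaves C3 as a methylene end. C6-C2 drops to a single bond. C6 was an alkene carbon on the left and is a stereocentre on the right, drawn as one configuration; the left side has no stereocentre at all. With O9 on C6, the product has three oxygens spread over two neighbouring carbons, one on C6 and two on the acetal carbon. For both reaction energies the reactant side's energy is taken off the product side's: a difference between the reactant and the product, each at its lowest located minimum; throughout this class one molecule becomes another; everything here is at B3LYP-D3(BJ)/def2-SVP in the gas phase, the geometries and harmonic frequencies too. This step has an electronic reaction energy of -16.5 kcal/mol; with zero-point energy it stands at -17.6 kcal/mol: a correction of -1.1 kcal/mol. Every vibration keeps some energy even at absolute zero, its zero-point energy, and the correction is the change of that energy; as many molecules leave as entered, and what changes is how stiff the vibrations are. Whatever the class, over 17,607 computed steps in which one molecule becomes another, the largest with 26 non-hydrogen atoms, the middle one of the corrections is 0.0 kcal/mol; four in five stay between -0.9 kcal/mol and +1.9 kcal/mol; where no class is known, the rule by the count of molecules adds nothing to the electronic reaction energy; keep a margin of 1.9 kcal/mol. Within the class, over 91 counted steps, the correction has its median at -0.6 kcal/mol; -1.0 kcal/mol to -0.1 kcal/mol holds four of five; this step lies under that range. The reaction energy with zero-point energy of a further step of this class is estimated as its electronic reaction energy less 0.6 kcal/mol, the margin being 0.5 kcal/mol (how far that range reaches from its median: at least four in five of the counted steps stay within that margin); such a margin covers the correction alone and says nothing of how accurate either reaction energy is; a class whose margin is over half of its median (0.5 kcal/mol on 0.6 kcal/mol) settles the correction's sign in four cases of five and leaves its size between -1.0 kcal/mol and -0.1 kcal/mol: the sign carries over, the amount does not. Here the rule by the count of molecules leaves -16.5 kcal/mol as it stands, and the calculation gives -17.6 kcal/mol: a gap of 1.1 kcal/mol, inside that rule's margin of 1.9 kcal/mol. The class's rule, worked likewise: -16.5 kcal/mol less 0.6 kcal/mol gives -17.1 kcal/mol, and that lies 0.5 kcal/mol from the computed -17.6 kcal/mol, inside the class's margin of 0.5 kcal/mol; on this step the class's rule is the closer of the two; since the class's margin is the longer side of the class's range, a step beyond the end nearer the median can still lie inside that margin.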